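`C=[C:3]1[N:1]=[C:4](C)N=[CH:7]1`

The forecaster thought first of a ring contraction, in which it expected C7 to give up its place on C3 and take a new one on C4. Drawn out, the reaction is `C=[C:3]1[N:1]=[C:4](C)N=[CH:7]1>>C=[C:3]=[N:1][C:4]1(C)N=[CH:7]1`. The reactant `C=[C:3]1[CH:7]=N[C:4](C)=[N:1]1` is a five-membered ring with two ring nitrogens, a methyl group on C4 and a methylene group outside the ring on C3. The product `C=[C:3]=[N:1][C:4]1(C)[CH:7]=N1` keeps C4, C7 and the second nitrogen in a three-membered ring, and N1 now hangs outside that ring as part of a cumulated chain through C3. Between the two drawings C4-C7 forms and C3-C7 breaks. C3, N1, C4 and C7 make up a ring of four reacting atoms at the transition state.

The forecaster reasoned that the reactant draws stabilisation from the conjugation of its two ring double bonds with the outside methylene group. It reasoned that the product gives all of this up for a small ring and a cumulated chain, so the product should lie above the reactant in energy. From that the forecaster concluded that the transition state would look like the product. The forecaster argued further that the three-membered ring would have to be close to complete before the carbon-carbon bond to C3 could be given up. On this reasoning the new bond was expected to be near its final length and the old one only moderately stretched. The loss of the conjugation and the cost of opening that bond should, the forecaster thought, make the step a demanding one.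

The saddle point and the energies are the RGD1 data set's: electronic energies at B3LYP-D3/TZVP in the gas phase, each side as the set optimised it. The set assigned the saddle point to this reaction with a trained classifier and reports no path followed from it at a DFT level. Bond orders (Wiberg, IAO basis) and IAO charges are ours, at B3LYP-D3(BJ)/def2-SVP on the set's geometries.

A chemist looking at the saddle point wants the two carbon-carbon contacts to begin with, and the calculation gives lengths of 1.98 Å for C4-C7 and 2.67 Å for C3-C7 at the transition state. The bond orders for the same pair come out as a C4-C7 bond order of 0.42 and a C3-C7 bond order of 0.15. On how far each has come: C4-C7 has made 42% of its change in bond order, and C3-C7 has made 86% of its change in bond order. The forecaster's guess that the small ring would be close to complete before C3-C7 was given up does not hold. The two bonds to N1 are worth a look as well, and here the calculation gives a C3-N1 bond order of 1.80 and a C4-N1 bond order of 1.28. The charges on the three carbons are -0.19 e on C7, 0.22 e on C3 and 0.31 e on C4.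

Now the energies. For the climb the calculation gives a barrier of 98.1 kcal/mol above the reactant. Between the two sides it gives a reaction energy of 55.1 kcal/mol. For the way back it gives a reverse barrier of 43.0 kcal/mol above the product.

That leaves the verdicts, item by item. On the look of the saddle point: the blind forecast that the transition state would be late holds: this is a late transition state. On the new bond: the blind forecast of 1.90 Å for C4-C7 at the transition state was 0.08 Å too short, which counts as a hit. On the bond that opens: the forecast of 2.10 Å for C3-C7 was 0.57 Å too short. On the height of the climb: the blind forecast of 50.0 kcal/mol for the barrier was 48.1 kcal/mol too low.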